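Next to the reacting atoms of `C[S:2][O:8][C@H:5](c1cccnc1)[C:4]#[CH:7]>>C[S@:2]([CH:7]=[C:4]=[CH:5]c1cccnc1)=[O:8]` sit a methyl group, a pyridine ring and one terminal hydrogen. The step drawn here, read from left to right, is a [2,3]-sigmatropic rearrangement of a propargylic sulfenate to an allenyl sulfoxide.

What does the reactant hold? S2 carries the methyl group and is joined by a single bond to O8. O8 is joined by a single bond to C5. C5 bears one hydrogen and the pyridine ring, and it is drawn with a defined configuration. C5 also carries the alkyne: C4 is triply bonded to C7, and C7 ends the chain with its hydrogen.

Where does the pyridine ring stand? The ring has six atoms. It is attached to C5 through a ring carbon that is separated from the ring nitrogen by one carbon. As drawn, the ring keeps all its bonds, and the methyl group stays on S2.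

Which bonds change? C5-O8 breaks, and C7-S2 forms, joining sulfur to the terminal alkyne carbon. C4-C5 rises to a double bond. O8-S2 rises to a double bond. C7-C4 drops from a triple to a double bond.

What do the reacting atoms make at the saddle point? There, S2, O8, C5, C4 and C7 form a ring of five atoms.

What is new in the product `C[S@@:2](=[O:8])[CH:7]=[C:4]=[CH:5]c1cccnc1`? An allene now runs through C7, C4 and C5, and S2 has become a sulfoxide sulfur, bearing O8 by a double bond and C7 by a new single bond. S2 is drawn with a defined configuration.

Electronic energies in the gas phase, barriers from the reactant at its lowest located minimum; both levels on geometries from B3LYP-D3(BJ)/def2-SVP. This step's barrier reads 18.4 kcal/mol at B3LYP/def2-SVP and 17.9 kcal/mol at B3LYP-D3(BJ)/def2-SVP, a move by -0.5 kcal/mol. The class's own record, 42 steps computed alike: a median move of -2.3 kcal/mol, eight of ten from -4.0 kcal/mol to -0.5 kcal/mol: this step lies at the upper edge of that span. A next step of this class computed alike: its barrier at B3LYP/def2-SVP plus the class's median, give or take 1.8 kcal/mol, is what to expect at B3LYP-D3(BJ)/def2-SVP: it held in eight of ten or more of these steps. This step's own sum, 16.1 kcal/mol, misses its barrier at B3LYP-D3(BJ)/def2-SVP by 1.8 kcal/mol: within the allowance; without the median added the miss is 0.5 kcal/mol; this step is itself among the 42 steps counted.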